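Note to self, for the next read-through of this step. Reactant end of the path: every bond still stands as drawn. The step to keep in mind is `COC(=O)[C:6]#[N+:7][N-:4]C.CC[C:2]#[CH:8]>>CC[c:2]1[n:4](C)[n:7][c:6](C(=O)OC)[cH:8]1`. One partner is `COC(=O)[C:6]#[N+:7][N-:4]C`. In it C6 carries the methyl ester group and is triply bonded to N7, N7 bears the formal plus charge, and N4, joined to N7 by a single bond, bears the formal minus charge and a methyl group. The other partner is `CC[C:2]#[CH:8]`, an alkyne with a free end: C8 carries the hydrogen, C2 carries the ethyl group.

As drawn, from left to right, this step is a 1,3-dipolar cycloaddition of a nitrile imine to an alkyne.

The right-hand side of the drawing is `CC[c:2]1[n:4](C)[n:7][c:6](C(=O)OC)[cH:8]1`. It is a five-membered ring of three carbons and two neighbouring nitrogens. Going round that ring, the atoms run C2, N4, N7, C6, C8. N4 keeps its methyl group, C2 its ethyl group, C6 its ester group and C8 its hydrogen. Two bonds form: C6-C8 joins the ester-bearing carbon to the hydrogen-bearing carbon of the alkyne, and N4-C2 joins the methylated nitrogen to the ethyl-bearing carbon. C6-N7 and C8-C2 are drawn triple on the left and stand in the ring on the right. N7-N4 is drawn single on the left and also stands in the ring on the right.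

Those are the bonds to watch. The bond orders are of Wiberg's kind, in the IAO basis. What follows is electronic energy at B3LYP-D3(BJ)/def2-SVP in the gas phase, with each barrier counted from the complex of the two partners, wherever nothing else is named.

Where does the transition state lie? The transition state lies at 17% of the stretch of the path in which the bonds change. And how high is it? The calculation finds a 9.2 kcal/mol barrier above the complex of the two partners, in electronic energy at B3LYP-D3(BJ)/def2-SVP in the gas phase. The same saddle point comes out as an 11.9 kcal/mol barrier above the complex of the two partners, in electronic energy at ωB97M-V/def2-TZVP//B3LYP-D3(BJ)/def2-SVP in the gas phase. How far have the two forming bonds come at that saddle point? Early or late is judged here by the bond orders: on average the two forming bonds have come 14% of their way at the transition state (early under 40%, late over 60%), which makes it early; the place on the way, in per cent of the stretch, is a second measure.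

Now look at the pairs C6 with C8 and N4 with C2: at 24% of the stretch of the path in which the bonds change, the electronic energy at B3LYP-D3(BJ)/def2-SVP in the gas phase is 8.3 kcal/mol above the complex of the two partners, with C6-C8 at 2.14 Å (bond order 0.34), N4-C2 at 2.53 Å (0.19).

Do the two new bonds change together or one after the other? Along the path C6-C8 changes before N4-C2. In numbers, C6-C8 has made half of its change by 39% of the stretch of the path in which the bonds change, and N4-C2 has made half of its change by 60% of that stretch.

Then C6 and C8, N4 and C2 again: at 98% of the stretch of the path in which the bonds change, the electronic energy at B3LYP-D3(BJ)/def2-SVP in the gas phase is 82.7 kcal/mol below the complex of the two partners, with C6-C8 at 1.44 Å (bond order 1.24), N4-C2 at 1.50 Å (1.14).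

At 98% of that stretch the path is not yet at its end: the energy there lies 24.8 kcal/mol above the minimum at the product end of the path. The calculation gives a reaction energy of -107.5 kcal/mol between the minima at the two ends of the path, in electronic energy at B3LYP-D3(BJ)/def2-SVP in the gas phase.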